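In `O=[C:7]1[CH2:5][CH2:1][N:6]1c1ccc(Cl)cc1>>O=[C:7]=[N:6]c1ccc(Cl)cc1.[CH2:5]=[CH2:1]` the bonds to track are C5-C7, C1-N6, C5-C1 and N6-C7. As drawn, from left to right, this step is a [2+2] cycloreversion of a beta-lactam to an alkene and an isocyanate.

The reactant `O=[C:7]1[CH2:5][CH2:1][N:6]1c1ccc(Cl)cc1` is one molecule with a four-membered ring of C7, C5, C1 and N6. C7 is the carbonyl carbon: it holds the exocyclic oxygen by a double bond and has C5 and N6 as its ring neighbours. N6 is the ring nitrogen, an amide nitrogen, and it carries the aryl group, a benzene ring with chlorine para to N6. C5 and C1 are the two methylene carbons, each with two hydrogens. They are bonded to each other, C5 also to C7, and C1 also to N6. Going round the ring: carbonyl carbon, methylene, methylene, nitrogen.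

Two bonds break, and they lie opposite each other in the ring as drawn: C5-C7 on one side, C1-N6 on the other. The remaining ring bonds, C5-C1 and N6-C7, are the other opposite pair, and each stays as the link inside one product. No bond forms between atoms that were apart. The drawing gives no sequence for these changes.

C5-C1 rises to a double bond, which gives ethylene, `[CH2:5]=[CH2:1]`: C5 and C1 each bear two hydrogens and the other carbon. N6-C7 rises to a double bond, which gives the isocyanate, `O=[C:7]=[N:6]c1ccc(Cl)cc1`: C7 now bears double bonds to N6 and to oxygen, and N6 bears C7 and the aryl group. The aryl group with its chlorine stays as drawn in the reactant.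

Both barriers count from the reactant at its lowest located minimum, at B3LYP-D3(BJ)/def2-SVP in the gas phase, with geometries and harmonic frequencies of that level; in this class one molecule passes through the saddle point. Vibrations keep half a quantum each even at absolute zero: the zero-point energy; its change on the way to the saddle point goes into the barrier. In electronic energy 58.4 kcal/mol, with zero-point energy 54.9 kcal/mol: this reaction's correction comes to -3.5 kcal/mol. Four in five of 43 counted reactions of the class show a correction from -3.5 kcal/mol to -2.5 kcal/mol, median -3.3 kcal/mol. Taking 3.3 kcal/mol off the electronic barrier of each of these reactions gave the one with zero-point energy to within 0.8 kcal/mol in at least four cases in five: the margin to keep. Here: 58.4 kcal/mol less 3.3 kcal/mol leaves 55.1 kcal/mol, against 54.9 kcal/mol computed: 0.2 kcal/mol apart, inside the margin.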